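`C[C:7]1=[CH:6][C@H:3]2[C:2](=O)[O:4][C@@H:9]1[CH:1]=[C:5]2c1ccccn1`

Start with what sits where on the drawing. C3 is a bridgehead carbon that carries the carbonyl carbon C2, and its ring neighbour C5 carries the pyridyl ring. C9 is the other bridgehead, and it carries the lactone oxygen O4, while its ring neighbour C7 carries the methyl group. C6 and C1 each bear one hydrogen. Six carbons make up the ring, with double bonds between C6 and C7 and between C1 and C5, and the two-atom lactone link of C2 and O4 spans it from C3 to C9.

The reaction as drawn is `C[C:7]1=[CH:6][C@H:3]2[C:2](=O)[O:4][C@@H:9]1[CH:1]=[C:5]2c1ccccn1>>C[c:7]1[cH:6][cH:3][c:5](-c2ccccn2)[cH:1][cH:9]1.O=[C:2]=[O:4]`.

The step drawn here, read from left to right, is a retro-Diels-Alder loss of carbon dioxide from the bicyclic adduct of a 2-pyrone and an alkyne.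

Two bonds break, C3-C2 and C9-O4. The lactone link leaves as carbon dioxide, and the six ring carbons stay behind as a benzene ring with the methyl group on C7 and the pyridyl ring on C5.

The forecaster judged that the carbon-oxygen bond would stretch more easily than the carbon-carbon bond. It thought the ring carbons could take up charge, while the departing unit could bear negative charge on oxygen. The forecaster concluded that C9-O4 would run ahead of C3-C2. It expected a single transition state with no intermediate. The forecaster reasoned that the new benzene ring and the loss of carbon dioxide would make the step strongly downhill, so the transition state should lie early. It reasoned that the new benzene ring should also lower the barrier.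

Now to the calculation. Unless something else is named, an energy here is an electronic energy at B3LYP-D3(BJ)/def2-SVP in the gas phase, and a barrier is counted from the minimum at the reactant end of the path. The charges are IAO charges and the bond orders are of Wiberg's kind, in the IAO basis.

On C3-C2 and C9-O4 the calculation finds that at 26% of the stretch of the path in which the bonds change the electronic energy at B3LYP-D3(BJ)/def2-SVP in the gas phase is 13.3 kcal/mol above the minimum at the reactant end of the path, with C3-C2 at 1.65 Å (bond order 0.77), C9-O4 at 1.86 Å (0.56).

Where does the transition state lie? The transition state lies at 35% of the stretch of the path in which the bonds change. The blind forecast that the transition state would be early holds: judged by how far the bond changes have come at the transition state, 37% on average (under 40% early, over 60% late), the transition state is early; the per cent of the stretch says where it lies on the way, which is another measure.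

How high is the saddle point? A second functional on the same geometries gives a barrier of 18.8 kcal/mol in electronic energy above the minimum at the reactant end of the path at ωB97M-V/def2-TZVP//B3LYP-D3(BJ)/def2-SVP in the gas phase. The path itself carries a barrier of 14.3 kcal/mol in electronic energy above the minimum at the reactant end of the path at B3LYP-D3(BJ)/def2-SVP in the gas phase. The blind forecast of 26.0 kcal/mol for the barrier in electronic energy above the minimum at the reactant end of the path at B3LYP-D3(BJ)/def2-SVP in the gas phase was 11.7 kcal/mol too high.

Do C3-C2 and C9-O4 change together or one after the other? The blind forecast that C9-O4 would change before C3-C2 along the path holds: along the path C3-C2 lags behind C9-O4. C9-O4 reaches half of its change at 34% of the stretch of the path in which the bonds change, and C3-C2 reaches half of its change at 53% of that stretch.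

As for the shape of the path, the blind forecast that the path would run in one stage holds: the path runs in one stage.

Then check C3-C2 and C9-O4 again: at 96% of the stretch of the path in which the bonds change the electronic energy at B3LYP-D3(BJ)/def2-SVP in the gas phase is 23.8 kcal/mol below the minimum at the reactant end of the path, with C3-C2 at 2.34 Å (bond order 0.09), C9-O4 at 2.40 Å (0.02). The point at 96% of that stretch is not the path's end: its energy stands 26.8 kcal/mol above the minimum at the product end of the path. The calculation gives a reaction energy of -50.6 kcal/mol in electronic energy between the minima at the two ends of the path at B3LYP-D3(BJ)/def2-SVP in the gas phase.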